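Bonds to make, reading `CN(C)C(=O)[N-:7]/[N+:9](C)=[N:5]/C.C[C:4]#[CH:1]>>CN(C)C(=O)[N:7]1[N:9](C)[N:5](C)[CH:1]=[C:4]1C`: N5-C1 and N7-C4, two new bonds, each joining a nitrogen end to an alkyne carbon. No bond breaks outright.

The step drawn here, read from left to right, is a 1,3-dipolar cycloaddition of an azimine to an alkyne.

Start with the azimine, `C/[N:5]=[N+:9](\C)[N-:7]C(=O)N(C)C`. It is a chain of three nitrogens: N7, N9 and N5. N9 is the middle atom and bears the formal plus charge. N7, at one end, bears the formal minus charge. N5, at the other end, is formally neutral and double-bonded to N9. Each of the three nitrogens carries one substituent. N5 has a methyl group and N9 has a methyl group. N7 has a dimethylamide group, attached through its carbonyl carbon, and that carbonyl carbon is directly bonded to a reacting atom.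

The alkyne is propyne, `[CH:1]#[C:4]C`. C1 is the terminal carbon and carries a hydrogen. C4 is the internal carbon and carries the methyl group. The two alkyne ends differ, and the two nitrogen ends differ as well. The drawing says which goes with which: N5, with its methyl group, joins C1, and N7, with its dimethylamide group, joins C4.

Now the product, `C[C:4]1=[CH:1][N:5](C)[N:9](C)[N:7]1C(=O)N(C)C`. With both new bonds in place, the nitrogen chain and the two alkyne carbons close into a five-membered ring, which reads N7, N9, N5, C1, C4 and back to N7. N5-N9 drops to a single bond. C1-C4 drops to a double bond, the one double bond in the ring. All three nitrogens are formally neutral in the product, each with three single bonds, and the formal charges of the azimine are gone. Every substituent stays on its atom: a methyl group on N5, a methyl group on N9, the dimethylamide group on N7, a methyl group on C4 and a hydrogen on C1. In the ring, the methyl-bearing C4 is bonded to N7, which bears the dimethylamide group.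

At the saddle point the reacting atoms N7, N9, N5, C1 and C4 form a ring of five atoms.

A bond's progress is the share made of its change in Wiberg bond order from end to end of the path; the energies, electronic, in the gas phase, at B3LYP-D3(BJ)/def2-SVP, count from the complex of the two partners. The barrier comes to 18.0 kcal/mol, the reaction energy to -41.3 kcal/mol. The saddle point has N5-C1 at 1.98 Å (bond order 0.43) and N7-C4 at 2.32 Å (bond order 0.26). The 158 steps of its class, computed alike, have a median of 30% for how far the two forming bonds have come at the saddle point, and eight of ten lie between 28% and 32%; here it is 32% on the mean: this step lies at the upper edge of that span, within a point of its end. Of these steps the half with a reaction energy of -51.5 kcal/mol or under has its saddle points at a median of 29%, the other half at 30%: within a point of each other: in this class the two halves do not part; this step is of the less downhill half. The 87 classes computed alike, cut in three by their median reaction energies: in the most downhill third (-107.9 kcal/mol to -31.5 kcal/mol) the classes' saddle points lie at a median of 27%, in the middle third at 39%, in the third at the uphill end (-9.5 kcal/mol to +39.7 kcal/mol) at 51%; this step's class, at -51.5 kcal/mol, is of the first third; for related steps textbooks know this direction, the more downhill the earlier the saddle point, as the Hammond postulate. Within 2 points of the median of this step's class: there lie eight of ten or more of its steps, and so much a next step of the class has to allow for.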